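Look at the structures with me: `C[C:6]1=[CH:1][C@@H:9]2[O:3][C:7](=O)[C@H:11]1[C:10](C)=[C:4]2C>>C[c:6]1[cH:1][cH:9][c:4](C)[c:10](C)[cH:11]1.O=[C:7]=[O:3]`. What did the forecaster think on seeing them? The forecaster thought that the bridge of O3 and C7 would leave as carbon dioxide and that the six remaining carbons would close up into an aromatic ring. The step drawn here, read from left to right, is a retro-Diels-Alder loss of carbon dioxide from the bicyclic adduct of a 2-pyrone and an alkyne.

Now read the drawing yourself. On the left, C6, C1, C9, C4, C10 and C11 make a ring, and O3 and the carbonyl carbon C7 span C9 and C11 as a two-atom bridge. C6-C1 and C10-C4 are drawn as double bonds. Methyl groups stand on C6, C4 and C10, and each of C1, C9 and C11 carries a hydrogen. Two bonds must break, C11-C7 and C9-O3. On the right you find C7 and O3 in carbon dioxide, beside a benzene ring with three methyl groups.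

How high should the climb be? The forecaster judged that the methyl groups would push electron density into the diene and gently lower the barrier. It reasoned that aromatization would keep the barrier below that of a step giving a non-aromatic diene.

What should the saddle point look like? The forecaster expected a large driving force from the stable carbon dioxide and the new aromatic ring. It concluded that so strongly downhill a step would have an early transition state.

And the two breaking bonds? The forecaster judged C9-O3 to be the weaker and more polar of them. It argued that O3 could carry negative charge and that C9 could stabilize positive or radical character. It expected C9-O3 to be the longer at the transition state, with the stiffer C11-C7 keeping its two atoms closer.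

Now turn to the calculation, and fix the terms: unless something else is named, an energy here is a free energy (low modes after Grimme, 1 M) at ωB97M-V/def2-TZVP on geometries from B3LYP-D3(BJ)/def2-SVP in the gas phase, and a barrier is counted from the reactant at its lowest located minimum. What do the two ends of the step come to? Comparing them, you get a reaction energy of -51.4 kcal/mol in free energy (low modes after Grimme, 1 M) between the separate, relaxed molecules of the two sides at ωB97M-V/def2-TZVP//B3LYP-D3(BJ)/def2-SVP in the gas phase. Does the surrounding medium bear on the climb? Going from the gas phase to a conductor-like polarizable continuum model of acetonitrile at B3LYP-D3(BJ)/def2-SVP, in electronic energy, lowers the barrier, counted from the reactant at its lowest located minimum, by 1.8 kcal/mol. Then, for the other solvent, going from the gas phase to a conductor-like polarizable continuum model of toluene at B3LYP-D3(BJ)/def2-SVP, in electronic energy, moves the barrier, counted from the reactant at its lowest located minimum, by 0.9 kcal/mol, which counts as about the same. So how high is the saddle point across the methods? Keeping the structures of the saddle point and of the minima on both sides as B3LYP-D3(BJ)/def2-SVP gave them, the barrier in free energy (low modes after Grimme, 1 M) above the reactant at its lowest located minimum in the gas phase is 12.5 kcal/mol at B3LYP-D3(BJ)/def2-SVP, 12.3 kcal/mol at B3LYP/6-31G(d), 16.3 kcal/mol at PBE0-D3(BJ)/def2-SVP, 14.8 kcal/mol at PBE0-D3(BJ)/def2-TZVP and 17.0 kcal/mol at ωB97M-V/def2-TZVP. The blind forecast of 26.0 kcal/mol for the barrier in free energy (low modes after Grimme, 1 M) above the reactant at its lowest located minimum at ωB97M-V/def2-TZVP//B3LYP-D3(BJ)/def2-SVP in the gas phase lies 9.0 kcal/mol over the calculated value. The path has a single stage.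

Now the geometry of that saddle point. Take the carbon-carbon bond, which shows a C11-C7 distance of 1.54 Å at the reactant end of the path and a C11-C7 distance of 1.71 Å at the transition state. The forecast of 1.98 Å for C11-C7 is 0.27 Å longer than the calculated value. Then comes the carbon-oxygen bond, with a C9-O3 distance of 1.47 Å at the reactant end of the path and a C9-O3 distance of 1.96 Å at the transition state. The forecast of 2.15 Å for C9-O3 is 0.19 Å longer than the calculated value.

How far have the bonds come on the way over? Here you need one more convention: the charges are IAO charges and the bond orders are of Wiberg's kind, in the IAO basis, at B3LYP-D3(BJ)/def2-SVP. For the two breaking bonds, the saddle point has C11-C7 with a bond order of 0.69 at the transition state and C9-O3 with a bond order of 0.42. Around the ring it carries C6-C1 with a bond order of 1.65 and C10-C4 with a bond order of 1.64. Beside these stand C1-C9 with a bond order of 1.20 and C9-C4 with a bond order of 1.15. In the leaving unit you find O3-C7 with a bond order of 1.40. Put as progress, C11-C7 stands at 25% of its change in bond order, and C9-O3 stands at 52% of its change in bond order. The two breaking bonds have made 39% of their change in bond order on average. The blind forecast that the transition state would be early holds: the saddle point is early.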